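`c1ccc([CH:4]=[N+:5]=[N-:8])cc1.FC(F)[C:1]#[CH:3]>>FC(F)[C:1]1=[CH:3][C@@H:4](c2ccccc2)[N:5]=[N:8]1`

`CN(C)C(=O)[CH:4]=[N+:5]=[N-:8].FC(F)[C:1]#[CH:3]>>CN(C)C(=O)[C@H:4]1[N:5]=[N:8][C:1](C(F)F)=[CH:3]1`

Read from left to right, both reactions drawn here are of one class: each is a 1,3-dipolar cycloaddition of a diazo compound to an alkyne.

Same in both, the phenyl member and the dimethylcarbamoyl member: the alkyne partner, a terminal alkyne with C3 carrying its hydrogen and C1 carrying a difluoromethyl group, and the three-atom diazo unit C4, N5, N8, with a formal plus on N5 and a formal minus on N8. Two bonds form, and in both reactions they are the same two: C4-C3 and N8-C1. Nothing is drawn as breaking. C4-N5 drops to a single bond, and C3-C1 goes from triple in the alkyne to double in the product. The one change sits on C4: in the phenyl member C4 bears a phenyl ring, in the dimethylcarbamoyl member it bears a dimethylcarbamoyl group, attached through its carbonyl carbon, with two methyl groups on the amide nitrogen. C4 is itself an atom that gains a bond, so the varied group stands directly on a reacting atom. Each product is a neutral ring of five atoms, C1, C3, C4, N5 and N8, with double bonds C1-C3 and N5-N8; C4 is the one saturated ring carbon, holding a hydrogen and the varied group, and the difluoromethyl group stays on C1.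

The energies at both levels rest on the geometries optimised at B3LYP-D3(BJ)/def2-SVP; for either member a barrier is the height above the separated molecules; the numbers compared are electronic energies in the gas phase; which barrier is the lower is said only for gaps over 1.0 kcal/mol.

At B3LYP-D3(BJ)/def2-SVP the barrier is 9.5 kcal/mol for the phenyl member and 11.9 kcal/mol for the dimethylcarbamoyl member: the phenyl member has the lower one, by 2.4 kcal/mol.

At ωB97M-V/def2-TZVP the calculation gives 12.4 kcal/mol for the phenyl member and 17.1 kcal/mol for the dimethylcarbamoyl member: the phenyl member has the lower one, by 4.7 kcal/mol.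

Going from B3LYP-D3(BJ)/def2-SVP to ωB97M-V/def2-TZVP, the barrier of the phenyl member moves by +2.9 kcal/mol, that of the dimethylcarbamoyl member by +5.2 kcal/mol; the gap, the dimethylcarbamoyl member's barrier less the phenyl member's, goes from +2.4 kcal/mol to +4.7 kcal/mol: a move of 2.3 kcal/mol.

Across 327 counted pairs of 313 reactions in this class, the same change of level moves a barrier by 3.5 kcal/mol in the median and a pair's gap by 0.4 kcal/mol, sizes without sign; eight of ten gaps move by 1.1 kcal/mol or less; where the gap is called at B3LYP-D3(BJ)/def2-SVP, in 226 pairs, the order holds at ωB97M-V/def2-TZVP in 209, turns in 4 and is too close to call in 13; the count holds this pair too.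

As for a further pair of this class, the gap at ωB97M-V/def2-TZVP is estimated as the gap at B3LYP-D3(BJ)/def2-SVP, plus or minus 1.1 kcal/mol in eight cases of ten; a barrier by itself moves by 3.5 kcal/mol in the median, at least twice as far as a gap (0.4 kcal/mol); these numbers are on the change of level alone, not on how true either level is.

Worked on this pair: a move of 2.3 kcal/mol, beyond the 1.1 kcal/mol that eight of ten keep; the phenyl member has the lower barrier at B3LYP-D3(BJ)/def2-SVP and at ωB97M-V/def2-TZVP alike: the order holds.

How often such an estimate holds was counted on some computed cases of the class; for further cases it may hold less often.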